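In the drawing `CC(=O)/[CH:1]=[N+:2](\C)[CH2-:8].C/[CH:7]=[CH:4]/CO>>CC(=O)[C@@H:1]1[N:2](C)[CH2:8][C@H:7](C)[C@H:4]1CO`, an acetyl group sits on C1, a methyl group on the neighbouring N2, and C8, the other neighbour of N2, is a bare methylene end. N2 carries a formal positive charge and C8 a formal negative charge. In the second partner, C7 bears a methyl group and C4 a hydroxymethyl group. The step drawn here, read from left to right, is a 1,3-dipolar cycloaddition of an azomethine ylide to an alkene. C1-C4 and C8-C7 are the two new bonds, and C4-C7 and C1-N2 each drop to a single bond. The product is a five-membered ring holding one nitrogen atom.

The forecaster reasoned that the second partner carries no strongly pulling group. It expected a weak electronic match with the ylide, and it expected a contact from the hydroxyl group to the acetyl oxygen to ease the approach. The forecaster reasoned that two strong new bonds replace a carbon-carbon pi bond and the delocalized ylide. It judged the separated ylide a high-energy species, and it expected a strongly downhill reaction.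

How high is the saddle point, which has the endo shape, with the acetyl carbonyl group s-cis to the C1-N2 double bond? Here the level is ωB97M-V/def2-TZVP//B3LYP-D3(BJ)/def2-SVP in the gas phase, energies are told in electronic energy and a barrier is measured from the separated molecules, save where something else is named. The calculation places the step at a barrier of 6.0 kcal/mol in electronic energy above the separated molecules at ωB97M-V/def2-TZVP//B3LYP-D3(BJ)/def2-SVP in the gas phase. The blind forecast of 13.0 kcal/mol for the barrier in electronic energy above the separated molecules at ωB97M-V/def2-TZVP//B3LYP-D3(BJ)/def2-SVP in the gas phase proved 7.0 kcal/mol too high.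

Zero-point vibrations come in next, and the step then shows a barrier of 7.6 kcal/mol in electronic energy with zero-point energy above the separated molecules at ωB97M-V/def2-TZVP//B3LYP-D3(BJ)/def2-SVP in the gas phase. The enthalpy counterpart is a barrier of 7.0 kcal/mol in enthalpy above the separated molecules at ωB97M-V/def2-TZVP//B3LYP-D3(BJ)/def2-SVP in the gas phase. The next quantity is the one that enters the rate of a step: the gap between the saddle point and the starting state with the thermal and entropy terms counted in. The harmonic treatment yields a barrier of 20.6 kcal/mol in free energy (harmonic, 1 atm) above the separated molecules at ωB97M-V/def2-TZVP//B3LYP-D3(BJ)/def2-SVP in the gas phase. Grimme's handling of the low modes yields a barrier of 21.3 kcal/mol in free energy (low modes after Grimme, 1 atm) above the separated molecules at ωB97M-V/def2-TZVP//B3LYP-D3(BJ)/def2-SVP in the gas phase. A molar standard state brings a barrier of 18.7 kcal/mol in free energy (harmonic, 1 M) above the separated molecules at ωB97M-V/def2-TZVP//B3LYP-D3(BJ)/def2-SVP in the gas phase. With both the low-mode treatment and the molar standard state, the figure is a barrier of 19.4 kcal/mol in free energy (low modes after Grimme, 1 M) above the separated molecules at ωB97M-V/def2-TZVP//B3LYP-D3(BJ)/def2-SVP in the gas phase.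

The count can also start elsewhere, at the complex that the two partners form. From that zero the saddle point lies at a barrier of 11.2 kcal/mol in electronic energy above the complex of the two partners at ωB97M-V/def2-TZVP//B3LYP-D3(BJ)/def2-SVP in the gas phase. The same zero in free energy gives a barrier of 14.1 kcal/mol in free energy (harmonic, 1 atm) above the complex of the two partners at ωB97M-V/def2-TZVP//B3LYP-D3(BJ)/def2-SVP in the gas phase.

The path ends with a reaction energy that comes to -53.2 kcal/mol in electronic energy between the minima at the two ends of the path at ωB97M-V/def2-TZVP//B3LYP-D3(BJ)/def2-SVP in the gas phase. The geometry method finds a reaction energy that comes to -43.4 kcal/mol in electronic energy between the minima at the two ends of the path at B3LYP-D3(BJ)/def2-SVP in the gas phase. The isolated molecules show a reaction energy that comes to -59.9 kcal/mol in electronic energy between the separate, relaxed molecules of the two sides at ωB97M-V/def2-TZVP//B3LYP-D3(BJ)/def2-SVP in the gas phase. The blind forecast of -46.0 kcal/mol for the reaction energy in electronic energy between the separate, relaxed molecules of the two sides at ωB97M-V/def2-TZVP//B3LYP-D3(BJ)/def2-SVP in the gas phase proved 13.9 kcal/mol too high.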